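How close can someone get to the barrier and the transition state of this step by reading the structures alone?

Let us start where the forecaster started. The forecaster could see the two structures, the bonds that change, the level and the medium, and it could see no number from the calculation. Here is the step as drawn: `C[B:3](C)[CH2:2]/[CH:7]=[CH:9]\c1ccc([N+](=O)[O-])cc1>>C[B:3](C)[C@H:9](c1ccc([N+](=O)[O-])cc1)[CH:7]=[CH2:2]`. The step drawn here, read from left to right, is a 1,3-borotropic shift of an allylboron compound.

You can read the drawing the same way. On the left, B3 carries two methyl groups and is bonded to C2, the methylene end of a three-carbon chain. C2 is joined to C7, and C7 is double-bonded to C9, which bears the nitrophenyl ring. On the right, B3 is bonded to C9, which keeps the ring, and C7 and C2 make up a terminal vinyl group. So B3-C9 forms and B3-C2 breaks. C2-C7 rises to a double bond, and C7-C9 drops to a single bond.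

From there the forecaster began to reason. The forecaster pictured boron bridging C2 and C9 through its empty orbital. The forecaster reasoned that the product would lose the conjugation between the alkene and the ring, so the product should lie above the reactant. The forecaster concluded that such a step should have a transition state resembling the product. It expected a late saddle point with B3-C9 somewhat shorter than B3-C2. The forecaster expected both bonds to boron to be stretched, the breaking one a little beyond the forming one. The forecaster argued that the nitro group would weaken the donation of the alkene into boron, which should push the barrier up.

Keep those ideas in mind, and let us go through the calculation one item at a time, beginning with the energies. Here unless something else is named, an energy here is an electronic energy at ωB97M-V/def2-TZVP on geometries from B3LYP-D3(BJ)/def2-SVP in the gas phase, and a barrier is counted from the reactant at its lowest located minimum. Between the two ends of the step the calculation has a 3.7 kcal/mol reaction energy in electronic energy between the separate, relaxed molecules of the two sides at ωB97M-V/def2-TZVP//B3LYP-D3(BJ)/def2-SVP in the gas phase. The climb to the saddle point comes out as a barrier in electronic energy above the reactant at its lowest located minimum at ωB97M-V/def2-TZVP//B3LYP-D3(BJ)/def2-SVP in the gas phase that comes to 13.8 kcal/mol. The blind forecast of 18.0 kcal/mol for the barrier in electronic energy above the reactant at its lowest located minimum at ωB97M-V/def2-TZVP//B3LYP-D3(BJ)/def2-SVP in the gas phase lies 4.2 kcal/mol over the calculated value.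

Next comes the geometry of that saddle point, which has a single imaginary frequency of 238i cm-1. B3-C9 makes up 51% of the stretching of the two forming and breaking bonds in the imaginary mode, and B3-C2 makes up 49% of the stretching of the two forming and breaking bonds in the imaginary mode.

Now the lengths, one bond at a time. The path opens with B3-C2 measuring 1.60 Å at the reactant end of the path and reaches B3-C2 measuring 1.86 Å at the transition state. The forecast of 2.15 Å for B3-C2 is 0.29 Å longer than the calculated value. On the other side the path closes with B3-C9 measuring 1.60 Å at the product end of the path, and the optimised structure has B3-C9 measuring 1.86 Å at the transition state. The forecast of 2.08 Å for B3-C9 is 0.22 Å longer than the calculated value.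

The remaining question is how far the electrons have moved and what the saddle point looks like. The charges are IAO charges and the bond orders are of Wiberg's kind, in the IAO basis, at B3LYP-D3(BJ)/def2-SVP. For the migrating atom the path opens with B3 with a charge of 0.36 e at the reactant end of the path and comes to B3 with a charge of 0.20 e at the transition state. One carbon partner shows C2 with a charge of -0.38 e at the reactant end of the path and C2 with a charge of -0.30 e at the transition state. The other shows C9 with a charge of -0.16 e at the reactant end of the path and C9 with a charge of -0.18 e at the transition state.

Bond orders come next. The two bonds to boron show B3-C9 with a bond order of 0.55 and B3-C2 with a bond order of 0.54. The carbon chain between them has C2-C7 with a bond order of 1.31 and C7-C9 with a bond order of 1.22. B3-C9 has covered 58% of the way to its product bond order, and B3-C2 has covered 46% of the way to its product bond order. On average the two forming and breaking bonds stand at 52% of their change in bond order, with a synchronicity of 0.88 at the transition state. Along the path the bonds change in one stage.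

That leaves the look of the transition state: the blind forecast that the transition state would be late does not hold: the saddle point is central.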